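Three bonds have to be made or broken in `[H]/N=[C:6](/[NH2:3])[C@:1](C)(N)[C:7]#N>>C[C:1](N)=[C:6]=N.N#[C:7][NH2:3]`: N3-C7 forms, C1-C7 breaks and C6-N3 breaks. A further bond, C1-C6, is single in the reactant as drawn and rises to a double bond in the product. In the reactant, C1 is a stereocentre with four different groups: a methyl group, an amino group, the cyano group whose carbon is C7, and C6. C6 belongs to an amidine unit: it carries N3 as an amino nitrogen and, by a double bond, a second nitrogen with its hydrogen.

Read across the arrow, the reaction splits the molecule in two. The amino nitrogen N3 passes from C6 to C7, and C7 parts from C1. One fragment is cyanamide, `N#[C:7][NH2:3]`, in which the carbon of the former cyano group carries N3. The other fragment is `C[C:1](N)=[C:6]=N`. The methyl group and the amino group stay on C1, and the imine nitrogen stays on C6, so that C1, C6 and this nitrogen stand in a row joined by two double bonds. The reacting atoms C1, C6, N3 and C7 form a ring of four atoms at the transition state. Around that ring, C1 is bonded to C6 and to C7, C6 is bonded to N3, and the new bond N3-C7 closes it.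

The drawn structures leave three questions open. Where on the path does the transition state lie? How high is it? Do the bonds change together or one after the other?

By bond order is meant the Wiberg bond order in the IAO basis. Unless something else is named, an energy here is an electronic energy at B3LYP-D3(BJ)/def2-SVP in the gas phase, and a barrier is counted from the minimum at the reactant end of the path. The things to look at on the path are the gap between N3 and C7, which has to close, and the two bonds that must break, C1-C7 and C6-N3. At 1% of the stretch of the path in which the bonds change the electronic energy at B3LYP-D3(BJ)/def2-SVP in the gas phase is 24.9 kcal/mol above the minimum at the reactant end of the path, with N3-C7 at 2.29 Å (bond order 0.06), C1-C7 at 1.48 Å (0.99), C6-N3 at 1.42 Å (1.05).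

The next place to look is the top of the climb. The transition state comes at 57% of the stretch of the path in which the bonds change, and judged by how far the bond changes have come, the transition state is central. How do the three bonds stand at that point? At 57% of the stretch of the path in which the bonds change the electronic energy at B3LYP-D3(BJ)/def2-SVP in the gas phase is 88.9 kcal/mol above the minimum at the reactant end of the path, with N3-C7 at 1.49 Å (bond order 0.86), C1-C7 at 1.63 Å (0.73), C6-N3 at 2.11 Å (0.36). The climb comes out as a barrier in electronic energy above the minimum at the reactant end of the path at B3LYP-D3(BJ)/def2-SVP in the gas phase that comes to 88.9 kcal/mol, and beside it stands a barrier in electronic energy above the minimum at the reactant end of the path at ωB97M-V/def2-TZVP//B3LYP-D3(BJ)/def2-SVP in the gas phase that comes to 93.2 kcal/mol.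

How do the three changes relate to one another along the path? Along the path the bonds change in one stage. As for the sequence, along the path C1-C7 lags behind N3-C7, and along the path C1-C7 lags behind C6-N3. Where does each bond reach the middle of its change? N3-C7 reaches half of its change at 41% of the stretch of the path in which the bonds change, C6-N3 reaches half of its change at 47% of that stretch, and C1-C7 reaches half of its change at 74% of that stretch.

One further point remains to inspect, on the product side of the transition state. The same three bonds are the ones to read there. At 76% of the stretch of the path in which the bonds change the electronic energy at B3LYP-D3(BJ)/def2-SVP in the gas phase is 80.3 kcal/mol above the minimum at the reactant end of the path, with N3-C7 at 1.42 Å (bond order 1.02), C1-C7 at 1.82 Å (0.47), C6-N3 at 2.47 Å (0.07). The point at 76% of that stretch is not the path's end: its energy stands 48.1 kcal/mol above the minimum at the product end of the path. The calculation gives a reaction energy in electronic energy between the minima at the two ends of the path at B3LYP-D3(BJ)/def2-SVP in the gas phase that comes to 32.2 kcal/mol.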